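`C[SiH:5](C)[C@@H:4]1[CH:3]=[CH:2][CH:1]=[C:9]1c1ccc(Br)cc1`

The silyl group, Si5 with two methyl groups and one hydrogen, sits on C4 of a five-membered carbon ring. C4 also carries a hydrogen. On one side of C4 stands C9, which bears a bromophenyl group. On the other side stands C3, which bears only hydrogen. I write the step out now: `C[SiH:5](C)[C@@H:4]1[CH:3]=[CH:2][CH:1]=[C:9]1c1ccc(Br)cc1>>C[SiH:5](C)[C@H:3]1[CH:4]=[C:9](c2ccc(Br)cc2)[CH:1]=[CH:2]1`

I read the changes off the two sides. Si5-C3 forms and Si5-C4 breaks. C4-C9 rises to a double bond and C2-C1 rises to a double bond. C3-C2 drops to a single bond and C1-C9 drops to a single bond. As drawn, from left to right, this step is a [1,5]-sigmatropic shift of a silyl group around a cyclopentadiene ring.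

I have two questions. How high is the saddle point above the reactant? How far does that number differ from level to level?

One optimisation at B3LYP-D3(BJ)/def2-SVP in gas phase supplies the saddle point and the minima on both sides. Every other level is a single point on those geometries. What follows is electronic energy at B3LYP-D3(BJ)/def2-SVP in the gas phase wherever nothing else is named, with each barrier counted from the reactant at its lowest located minimum.

I begin at the level of the geometry, where the climb comes out as a barrier of 16.0 kcal/mol in electronic energy above the reactant at its lowest located minimum at B3LYP-D3(BJ)/def2-SVP in the gas phase. The first single point keeps the basis set and returns a barrier of 14.1 kcal/mol in electronic energy above the reactant at its lowest located minimum at B3LYP/def2-SVP//B3LYP-D3(BJ)/def2-SVP in the gas phase. I move to a second basis set and get a barrier of 15.9 kcal/mol in electronic energy above the reactant at its lowest located minimum at B3LYP-D3(BJ)/6-31G(d)//B3LYP-D3(BJ)/def2-SVP in the gas phase. A third basis set brings a barrier of 15.7 kcal/mol in electronic energy above the reactant at its lowest located minimum at B3LYP-D3(BJ)/def2-TZVP//B3LYP-D3(BJ)/def2-SVP in the gas phase. Now I change the functional and stay on the second basis set, which yields a barrier of 13.4 kcal/mol in electronic energy above the reactant at its lowest located minimum at M06-2X/6-31G(d)//B3LYP-D3(BJ)/def2-SVP in the gas phase. Another functional on the third basis set yields a barrier of 15.2 kcal/mol in electronic energy above the reactant at its lowest located minimum at ωB97X-D/def2-TZVP//B3LYP-D3(BJ)/def2-SVP in the gas phase.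

Now the reaction energies, in the same order. The level of the geometry assigns the silyl shift a 2.1 kcal/mol reaction energy in electronic energy between the separate, relaxed molecules of the two sides at B3LYP-D3(BJ)/def2-SVP in the gas phase. The first single point assigns it a -0.5 kcal/mol reaction energy in electronic energy between the separate, relaxed molecules of the two sides at B3LYP/def2-SVP//B3LYP-D3(BJ)/def2-SVP in the gas phase. Next stands a 2.1 kcal/mol reaction energy in electronic energy between the separate, relaxed molecules of the two sides at B3LYP-D3(BJ)/6-31G(d)//B3LYP-D3(BJ)/def2-SVP in the gas phase. Then comes a 1.7 kcal/mol reaction energy in electronic energy between the separate, relaxed molecules of the two sides at B3LYP-D3(BJ)/def2-TZVP//B3LYP-D3(BJ)/def2-SVP in the gas phase. The fifth entry is a 1.6 kcal/mol reaction energy in electronic energy between the separate, relaxed molecules of the two sides at M06-2X/6-31G(d)//B3LYP-D3(BJ)/def2-SVP in the gas phase. I close this round with a 1.3 kcal/mol reaction energy in electronic energy between the separate, relaxed molecules of the two sides at ωB97X-D/def2-TZVP//B3LYP-D3(BJ)/def2-SVP in the gas phase.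

I return to the barrier and set each single point against the level of the geometry. Going from B3LYP-D3(BJ)/def2-SVP to B3LYP/def2-SVP//B3LYP-D3(BJ)/def2-SVP, in electronic energy in the gas phase, lowers the barrier, counted from the reactant at its lowest located minimum, by 1.8 kcal/mol. Next, going from B3LYP-D3(BJ)/def2-SVP to B3LYP-D3(BJ)/6-31G(d)//B3LYP-D3(BJ)/def2-SVP, in electronic energy in the gas phase, moves the barrier, counted from the reactant at its lowest located minimum, by 0.1 kcal/mol, which counts as about the same. Then, going from B3LYP-D3(BJ)/def2-SVP to B3LYP-D3(BJ)/def2-TZVP//B3LYP-D3(BJ)/def2-SVP, in electronic energy in the gas phase, moves the barrier, counted from the reactant at its lowest located minimum, by 0.3 kcal/mol, which counts as about the same. With the change of functional, going from B3LYP-D3(BJ)/def2-SVP to M06-2X/6-31G(d)//B3LYP-D3(BJ)/def2-SVP, in electronic energy in the gas phase, lowers the barrier, counted from the reactant at its lowest located minimum, by 2.6 kcal/mol. Finally, going from B3LYP-D3(BJ)/def2-SVP to ωB97X-D/def2-TZVP//B3LYP-D3(BJ)/def2-SVP, in electronic energy in the gas phase, moves the barrier, counted from the reactant at its lowest located minimum, by 0.8 kcal/mol, which counts as about the same.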